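What has to be made and broken when these two molecules react: `CC(=O)[C:4]#[N+:2][O-:7].C1[CH:5]=[CH:3]1>>CC(=O)[C:4]1=[N:2][O:7][C@@H:3]2C[C@H:5]12`?

The step drawn here, read from left to right, is a 1,3-dipolar cycloaddition of a nitrile oxide to an alkene.

Two bonds form, C4-C5 and O7-C3, and no bond breaks outright. Two existing bonds keep their atoms and change in order: C4-N2, drawn triple, drops to a double bond, and C5-C3, drawn double, drops to a single bond.

Now take each molecule in turn. The nitrile oxide is an open chain: a methyl group sits on a carbonyl carbon, that carbonyl carbon sits on C4, C4 is bonded to N2, and N2 is bonded to O7. N2 carries a formal positive charge and O7 a formal negative charge. The acetyl group on C4 is the only substituent of the chain, and it is drawn the same on both sides of the arrow.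

The alkene is cyclopropene, a ring of three carbons. C3 and C5 are the two ends of its double bond, each bears one hydrogen, and a methylene carbon bridges them. Neither carries any further substituent.

C4 and O7 are the two ends of the chain C4, N2, O7, and each of them meets one end of the double bond: C4 meets C5, and O7 meets C3. At the saddle point these reacting atoms form a ring of five atoms.

The product is bicyclic. Its new ring runs through C4, N2, O7, C3 and C5, and it shares the C5-C3 bond with the three-membered ring. N2 and O7 now carry no formal charge, C4 bears the acetyl group, and C3 and C5 are drawn as stereocentres, each with its one hydrogen.

Both barriers count from the separated molecules, at B3LYP-D3(BJ)/def2-SVP in the gas phase, with geometries and harmonic frequencies of that level; in this class two molecules meet at the saddle point.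

Vibrations keep half a quantum each even at absolute zero: the zero-point energy; its change on the way to the saddle point goes into the barrier.

This reaction's barrier: 2.8 kcal/mol in electronic energy, 3.5 kcal/mol with zero-point energy; the correction is +0.7 kcal/mol.

In the 1,460 reactions counted for this class the median correction is +0.8 kcal/mol, four in five from +0.2 kcal/mol to +1.2 kcal/mol.

Among these reactions a correction of +0.8 kcal/mol brought the electronic barrier to the one with zero-point energy, within a margin of 0.6 kcal/mol, in at least four cases in five.

For this reaction the sum is 3.6 kcal/mol, the computed barrier 3.5 kcal/mol: a gap of 0.1 kcal/mol, inside the margin.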